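Student: In how many ways can these two molecules close a ring, and which way does the calculation pick out?

Tutor: Let us begin with the drawings and look at what sits on each reacting atom. One molecule is `Cl[C:3]#[N+:5][N-:7]c1ccccc1`. C3 carries the chlorine, N5 stands in the middle of the chain with a formal plus charge, and N7 carries a formal minus charge and the phenyl group. The other molecule is `COC(=O)O[CH:2]=[CH2:6]`. Here C2 carries the oxygen of the methyl carbonate group and one hydrogen, while C6 is a bare methylene end.

Both ends of the chain, C3 and N7, need a new partner, and C2 and C6 are the two candidates. That leaves two pairings, which gives your count of two. One is `Cl[C:3]#[N+:5][N-:7]c1ccccc1.COC(=O)O[CH:2]=[CH2:6]>>COC(=O)O[C@H:2]1[N:7](c2ccccc2)[N:5]=[C:3](Cl)[CH2:6]1`, the substituted carbon at nitrogen path: C3-C6 forms and N7-C2 forms. In this product C2 holds the carbonate and is bonded to N7, which keeps its phenyl group, and C6 is the ring methylene between C2 and C3. The other is `Cl[C:3]#[N+:5][N-:7]c1ccccc1.COC(=O)O[CH:2]=[CH2:6]>>COC(=O)O[C@H:2]1[C:3](Cl)=[N:5][N:7](c2ccccc2)[CH2:6]1`, the substituted carbon at carbon path: C3-C2 forms and N7-C6 forms. Now C2 holds the carbonate and is bonded to C3, which keeps its chlorine, and C6 is the ring methylene between C2 and N7. Each product holds a five-membered ring, and in each the double bond between C2 and C6 drops to a single bond and the triple bond between C3 and N5 drops to a double bond.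

The drawings end there, and the questions that remain are open. What does the saddle point of each path look like? What barrier does each path have? Which path does the calculation favour?

Take the pairing of C2 with N7. The computed geometry shows lengths of 2.37 Å for C3-C6 and 2.57 Å for N7-C2 at the transition state of the substituted carbon at nitrogen path. By bond order is meant the Wiberg bond order in the IAO basis, at B3LYP-D3(BJ)/def2-SVP. On average the two forming bonds stand at 17% of their change in bond order at the transition state of the substituted carbon at nitrogen path.

Now take the pairing of C2 with C3. Its optimised structure has lengths of 2.33 Å for C3-C2 and 2.46 Å for N7-C6 at the transition state of the substituted carbon at carbon path. On average the two forming bonds stand at 21% of their change in bond order.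

Next come the energies. The setting, unless another is named: electronic energy, ωB97M-V/def2-TZVP//B3LYP-D3(BJ)/def2-SVP, the gas phase, with a barrier measured from the separated molecules. Both paths start from the same two molecules, and from the substituted carbon at nitrogen path to the substituted carbon at carbon path the barrier in electronic energy above the separated molecules at ωB97M-V/def2-TZVP//B3LYP-D3(BJ)/def2-SVP in the gas phase goes up by 2.5 kcal/mol, from 3.6 kcal/mol to 6.1 kcal/mol. So which path does the calculation pick out? The substituted carbon at nitrogen path is favoured over the substituted carbon at carbon path, of the paths computed.

What sets the two saddle points apart? Begin with where they stand along their paths: the transition state is early in both paths. How do the forming bonds of the two paths compare? The mean share of their change in bond order that the two forming bonds have made at the transition state of the substituted carbon at nitrogen path, 17%, and that at the transition state of the substituted carbon at carbon path, 21%, are about the same. The next question is how evenly each path makes its two new bonds. The synchronicity at the transition state of the substituted carbon at carbon path, 0.90, is larger than that at the transition state of the substituted carbon at nitrogen path, 0.79.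

What about the two ring products themselves? Their atoms are the same, arranged in two different orders, and the reaction energy in electronic energy between the separate, relaxed molecules of the two sides at ωB97M-V/def2-TZVP//B3LYP-D3(BJ)/def2-SVP in the gas phase on the substituted carbon at nitrogen path, -80.4 kcal/mol, is lower than that on the substituted carbon at carbon path, -73.8 kcal/mol. One more reading of the same two saddle points remains: the barrier in electronic energy above the separated molecules at B3LYP-D3(BJ)/def2-SVP in the gas phase on the substituted carbon at carbon path, 1.4 kcal/mol, is higher than that on the substituted carbon at nitrogen path, -2.1 kcal/mol.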